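How high is the barrier of this step, and is there only one number for it?

Let us start from the drawing: `C[C:1](C)=[S+:3][O-:7].FC(F)(F)c1ccc([C:8]#[CH:2])cc1>>C[C:1]1(C)[S:3][O:7][C:8](c2ccc(C(F)(F)F)cc2)=[CH:2]1`. C1 carries two methyl groups and a double bond to S3, and S3 carries O7 with its negative charge. On the other side, C2 is the terminal alkyne carbon with its one hydrogen, and C8 bears the aryl ring, which has a trifluoromethyl group para to the alkyne. Two bonds form, C1-C2 and O7-C8. C1-S3 drops to a single bond, and C2-C8 drops to a double bond. The product is a five-membered ring.

The step drawn here, read from left to right, is a 1,3-dipolar cycloaddition of a sulfine (a thiocarbonyl oxide) to an alkyne.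

One would expect the two methyl groups on C1 to raise the cost of bringing the alkyne in. The forecaster reasoned that the linear alkyne would have to bend on the way up. The forecaster thought the trifluoromethyl group should help the oxygen end engage. The forecaster expected the step to release energy, with two new single bonds set against two lost pi bonds. The forecaster argued that the weak sulfur-oxygen bond of the product would offset part of that gain, and that the sulfine would give up its charge-separated stabilisation.

Now for the height of the climb. First the convention: unless something else is named, an energy here is an electronic energy at ωB97M-V/def2-TZVP on geometries from B3LYP-D3(BJ)/def2-SVP in the gas phase, and a barrier is counted from the separated molecules. The calculation gives a barrier of 23.3 kcal/mol in electronic energy above the separated molecules at ωB97M-V/def2-TZVP//B3LYP-D3(BJ)/def2-SVP in the gas phase. The blind forecast of 22.0 kcal/mol for the barrier in electronic energy above the separated molecules at ωB97M-V/def2-TZVP//B3LYP-D3(BJ)/def2-SVP in the gas phase was 1.3 kcal/mol too low, which counts as a hit.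

That is one number for the saddle point, and the kind of energy can be changed. Zero-point energy brings us to a barrier of 23.9 kcal/mol in electronic energy with zero-point energy above the separated molecules at ωB97M-V/def2-TZVP//B3LYP-D3(BJ)/def2-SVP in the gas phase. Enthalpy comes next, with a barrier of 23.6 kcal/mol in enthalpy above the separated molecules at ωB97M-V/def2-TZVP//B3LYP-D3(BJ)/def2-SVP in the gas phase. The step to free energy gives a barrier of 35.9 kcal/mol in free energy (harmonic, 1 atm) above the separated molecules at ωB97M-V/def2-TZVP//B3LYP-D3(BJ)/def2-SVP in the gas phase. Changing the standard state gives a barrier of 34.0 kcal/mol in free energy (harmonic, 1 M) above the separated molecules at ωB97M-V/def2-TZVP//B3LYP-D3(BJ)/def2-SVP in the gas phase.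

The treatment of low modes after Grimme places each vibration's entropy between that of a harmonic oscillator and that of a free rotor, the softer the vibration the closer to the rotor, while zero-point energy and enthalpy stay harmonic. With this treatment we reach a barrier of 37.5 kcal/mol in free energy (low modes after Grimme, 1 atm) above the separated molecules at ωB97M-V/def2-TZVP//B3LYP-D3(BJ)/def2-SVP in the gas phase. The change of standard state then gives a barrier of 35.6 kcal/mol in free energy (low modes after Grimme, 1 M) above the separated molecules at ωB97M-V/def2-TZVP//B3LYP-D3(BJ)/def2-SVP in the gas phase.

The method can be changed as well, on unchanged structures: on the geometries optimised at B3LYP-D3(BJ)/def2-SVP, the saddle point's and those of the minima on both sides, the barrier in electronic energy above the separated molecules in the gas phase comes to 12.8 kcal/mol at B3LYP-D3(BJ)/def2-SVP, 17.1 kcal/mol at M06-2X/6-31G(d), 23.6 kcal/mol at M06-2X/def2-TZVP, 12.4 kcal/mol at PBE0-D3(BJ)/def2-SVP and 23.3 kcal/mol at ωB97M-V/def2-TZVP. Taken one at a time, going from B3LYP-D3(BJ)/def2-SVP to M06-2X/6-31G(d)//B3LYP-D3(BJ)/def2-SVP, in electronic energy in the gas phase, raises the barrier, counted from the separated molecules, by 4.3 kcal/mol. Likewise, going from B3LYP-D3(BJ)/def2-SVP to M06-2X/def2-TZVP//B3LYP-D3(BJ)/def2-SVP, in electronic energy in the gas phase, raises the barrier, counted from the separated molecules, by 10.8 kcal/mol. For the remaining method, going from B3LYP-D3(BJ)/def2-SVP to PBE0-D3(BJ)/def2-SVP//B3LYP-D3(BJ)/def2-SVP, in electronic energy in the gas phase, moves the barrier, counted from the separated molecules, by 0.3 kcal/mol, which counts as about the same.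

Solvent comes in at the end. Going from the gas phase to the SMD (solvation model based on density) continuum model of toluene at B3LYP-D3(BJ)/def2-SVP, in electronic energy, raises the barrier, counted from the separated molecules, by 1.2 kcal/mol. In the same way, going from the gas phase to the SMD (solvation model based on density) continuum model of acetonitrile at B3LYP-D3(BJ)/def2-SVP, in electronic energy, raises the barrier, counted from the separated molecules, by 1.4 kcal/mol. With the other continuum model, going from the gas phase to a conductor-like polarizable continuum model of acetonitrile at B3LYP-D3(BJ)/def2-SVP, in electronic energy, raises the barrier, counted from the separated molecules, by 1.8 kcal/mol.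

Where does the step lead? The calculation has a reaction energy in electronic energy between the separate, relaxed molecules of the two sides at ωB97M-V/def2-TZVP//B3LYP-D3(BJ)/def2-SVP in the gas phase that comes to -48.8 kcal/mol. The blind forecast of -32.0 kcal/mol for the reaction energy in electronic energy between the separate, relaxed molecules of the two sides at ωB97M-V/def2-TZVP//B3LYP-D3(BJ)/def2-SVP in the gas phase was 16.8 kcal/mol too high. The path itself has a reaction energy in electronic energy between the minima at the two ends of the path at ωB97M-V/def2-TZVP//B3LYP-D3(BJ)/def2-SVP in the gas phase that comes to -43.2 kcal/mol. Beside it stands a reaction energy in electronic energy between the minima at the two ends of the path at B3LYP-D3(BJ)/def2-SVP in the gas phase that comes to -51.3 kcal/mol.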